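In `Cl[C:3]#[N+:2][N-:4]c1ccccc1.OC[C:7]#[CH:8]>>OC[c:7]1[n:4](-c2ccccc2)[n:2][c:3](Cl)[cH:8]1`, a chlorine atom sits on C3 and a phenyl ring on N4, the two ends of the three-atom chain C3, N2, N4 in the chlorine-bearing reactant. N2 carries a formal positive charge and N4 a formal negative charge, and a triple bond joins C3 to N2 as drawn. The other reactant is propargyl alcohol: a triple bond joins C7 to C8, C8 carries one hydrogen, and C7 carries a hydroxymethyl group, whose methylene carbon stands next to the reacting atoms and bears the hydroxyl group. Two bonds form: C3-C8 joins the chlorine-bearing carbon to the terminal carbon of the alkyne, and N4-C7 joins the phenyl-bearing nitrogen to the carbon with the hydroxymethyl group. No bond is drawn as breaking; the triple bond of the alkyne and the triple bond of the chain each give way to a bond of the new ring. The product holds a new pyrazole ring of five atoms, and the formal charges of the chain are gone.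

A card (the numbers of one class's reactions, counted together) of this reaction's class rests on 30 reactions that we have computed ourselves; each is, as drawn, a 1,3-dipolar cycloaddition of a nitrile imine to an alkyne; all of them pair a nitrile imine with a terminal alkyne; where a reaction has more than one path, the card counts the one that bonds the substituted carbon of the alkyne to the nitrogen end of the dipole. Energies are electronic energies at ωB97M-V/def2-TZVP//B3LYP-D3(BJ)/def2-SVP in the gas phase; a barrier counts from the separated molecules. 6.0 kcal/mol is the card's median barrier, and 1.4 kcal/mol to 8.8 kcal/mol holds eight of ten of its barriers. Tried on its own members, each left out in turn, the median of the others misses the calculated barrier by 2.5 kcal/mol on the mean; 47% of these estimates lie within two kcal/mol. This reaction's own estimate, made without it, is 6.0 kcal/mol. 1.0 kcal/mol is the barrier from this reaction's own calculation. Of the card's barriers eight in ten fill a range, and this one lies under its lower end. The estimate is 5.0 kcal/mol too high; this miss is larger than the card's mean error, 2.5 kcal/mol. At the saddle point, the card has C3-C8 between 2.24 Å and 2.35 Å in eight of ten reactions and estimates 2.30 Å; calculated: 2.28 Å; the card has N4-C7 between 2.45 Å and 2.70 Å in eight of ten reactions and estimates 2.61 Å; calculated: 2.73 Å.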